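Notes to self on `[CH2:4]=[CH:9][O:6][CH2:8][C:2](=[CH2:5])CC#N` going to `[CH2:8]=[C:2](CC#N)[CH2:5][CH2:4][CH:9]=[O:6]`. Start from what is drawn. O6 links the vinyl pair C9 and C4 to the methylene C8. C8 hangs on C2, and C2 carries the terminal methylene C5 and a cyanomethyl group. That cyanomethyl arm is the only substituent on the reacting atoms; the cyano group itself stands one carbon away from C2. In the step, C4-C5 forms and O6-C8 breaks. C9-O6 rises to a double bond, and C8-C2 rises to a double bond. C4-C9 drops to a single bond, and C2-C5 drops to a single bond. The reacting atoms form a ring of six atoms at the transition state, in the boat shape.

What one would expect from the structures alone: the forecaster reasoned that the step is neither strongly polar nor radical, so that the geometry of the ring should set the barrier. The forecaster thought that a group on C2 would do almost nothing electronically, and that the remote cyano group might push the barrier up only slightly. The forecaster argued that a boat should cost more than a chair would. For the reaction energy, the forecaster reasoned that trading the ether bond and a carbon-carbon pi bond for a carbonyl and a new sigma bond should release a good deal of energy. It thought that the disubstituted alkene of the product would add some stabilisation.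

Convention for everything below: energies are given in electronic energy at ωB97M-V/def2-TZVP//B3LYP-D3(BJ)/def2-SVP in the gas phase, unless something else is named, and a barrier is counted from the reactant at its lowest located minimum. For the boat saddle point the calculation finds a barrier of 37.2 kcal/mol in electronic energy above the reactant at its lowest located minimum at ωB97M-V/def2-TZVP//B3LYP-D3(BJ)/def2-SVP in the gas phase. The blind forecast of 36.0 kcal/mol for the barrier in electronic energy above the reactant at its lowest located minimum at ωB97M-V/def2-TZVP//B3LYP-D3(BJ)/def2-SVP in the gas phase was 1.2 kcal/mol too low, which counts as a hit. The aldehyde side comes out with a -16.8 kcal/mol reaction energy in electronic energy between the separate, relaxed molecules of the two sides at ωB97M-V/def2-TZVP//B3LYP-D3(BJ)/def2-SVP in the gas phase. As for that energy balance, the blind forecast of -20.0 kcal/mol for the reaction energy in electronic energy between the separate, relaxed molecules of the two sides at ωB97M-V/def2-TZVP//B3LYP-D3(BJ)/def2-SVP in the gas phase was 3.2 kcal/mol too low.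

Now the same saddle point in other kinds of energy. Zero-point energy is the vibrational energy that a molecule keeps even in its lowest vibrational state. Adding it leaves a barrier of 35.6 kcal/mol in electronic energy with zero-point energy above the reactant at its lowest located minimum at ωB97M-V/def2-TZVP//B3LYP-D3(BJ)/def2-SVP in the gas phase. Next on the ladder, going from electronic energy to enthalpy at B3LYP-D3(BJ)/def2-SVP in the gas phase lowers the barrier, counted from the reactant at its lowest located minimum, by 2.0 kcal/mol. With the harmonic thermal terms, going from electronic energy to free energy (harmonic, 1 atm) at B3LYP-D3(BJ)/def2-SVP in the gas phase moves the barrier, counted from the reactant at its lowest located minimum, by 0.8 kcal/mol, which counts as about the same. Treating the low modes differently yields a barrier of 36.2 kcal/mol in free energy (low modes after Grimme, 1 atm) above the reactant at its lowest located minimum at ωB97M-V/def2-TZVP//B3LYP-D3(BJ)/def2-SVP in the gas phase. Changing the standard state then leaves a barrier of 36.2 kcal/mol in free energy (low modes after Grimme, 1 M) above the reactant at its lowest located minimum at ωB97M-V/def2-TZVP//B3LYP-D3(BJ)/def2-SVP in the gas phase.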